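Question: in the reaction `c1ccc([C:5]([CH:8]=[C:9]=[O:1])=[O:6])cc1.c1csc([CH:10]=[O:3])c1>>c1ccc([C:5]2=[CH:8][C:9](=[O:1])[O:3][C@H:10](c3cccs3)[O:6]2)cc1`, which bonds are made and broken, and what does the calculation give for the barrier of this step?

As drawn, from left to right, this step is a [4+2] cycloaddition of an alpha-oxoketene with a carbonyl compound to a 1,3-dioxin-4-one.

The bonds to be made are O6-C10 and C9-O3. No bond has to be broken outright: every pair of atoms joined in the two reactants is still joined in the product, and the remaining changes are changes of order. The oxoketene `[O:1]=[C:9]=[CH:8][C:5](=[O:6])c1ccccc1` carries a phenyl group on C5, the carbon of a ketone carbonyl with O6. C5 is joined to C8, a carbon that bears one hydrogen, and C8 is double bonded to the ketene carbon C9, which holds the terminal oxygen O1. The aldehyde `[O:3]=[CH:10]c1cccs1` has its reacting carbon C10, which bears one hydrogen, a thiophene ring attached at the carbon next to sulfur, and a double bond to O3.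

Along the chain of the oxoketene, O6-C5 drops to a single bond, C5-C8 rises to a double bond, and C8-C9 drops to a single bond. In the aldehyde, C10-O3 drops to a single bond. What is new in the product `c1ccc([C:5]2=[CH:8][C:9](=[O:1])[O:3][C@H:10](c3cccs3)[O:6]2)cc1` is a six-membered ring of C5, C8, C9, O3, C10 and O6, with two ring oxygens. C10 now bears O6, O3, the thiophene ring and one hydrogen, and is a stereocentre as drawn. C9 now bears O3 beside its carbonyl oxygen O1, as the carbon of a cyclic ester, and C5 keeps the phenyl group and now bears O6 as a ring oxygen.

Geometries from B3LYP-D3(BJ)/def2-SVP; on them electronic energies in the gas phase, barriers from the complex of the two partners. From the separated molecules this step's barrier at M06-2X/def2-TZVP reads 6.4 kcal/mol; they first bind to a complex 6.8 kcal/mol below them, and from that complex the barriers here are counted.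

From M06-2X/def2-TZVP to ωB97M-V/def2-TZVP this step's barrier goes from 13.2 kcal/mol to 12.0 kcal/mol: by -1.2 kcal/mol. Among the 248 steps of its class computed alike the median move is -1.1 kcal/mol; between -1.5 kcal/mol and -0.7 kcal/mol lie eight of ten: this step lies inside that span. What to allow for on a next step of this class computed alike: 0.4 kcal/mol around the barrier at M06-2X/def2-TZVP with the class's median added, as in eight of ten or more of these steps. This step's own sum, 12.1 kcal/mol, misses its barrier at ωB97M-V/def2-TZVP by 0.1 kcal/mol: within the allowance; without the median added the miss is 1.2 kcal/mol; this step is one of the 248 steps counted.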